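`[CH:7]#[N+:5][CH2-:8].C[C:1](C)=[CH:6]C1CC1`

Both alkenes carry two methyl groups on C1 and one further group on C6, and only that further group differs between the two members of this pair. The cyclopropyl member starts from `CC(C)=CC1CC1` and the trifluoromethyl member from `CC(C)=CC(F)(F)F`. The other reactant in both is `[CH:7]#[N+:5][CH2-:8]`, whose end atoms C7 and C8 are joined through N5. The cyclopropyl reaction as drawn is `[CH:7]#[N+:5][CH2-:8].C[C:1](C)=[CH:6]C1CC1>>C[C:1]1(C)[CH:7]=[N:5][CH2:8][C@@H:6]1C1CC1`. C7-C1 forms and C8-C6 forms, and the new ring of the product holds C1, C7, N5, C8 and C6. The varied group stands directly on C6, an atom that gains a bond.

The forecaster reasoned that the occupied orbital of the dipole and the empty orbital of the alkene would govern the reaction. It reasoned that a lower empty orbital on the alkene would mean a lower barrier. The trifluoromethyl group was expected to pull that orbital down. The cyclopropyl group was expected to act as a mild donor and raise it. The forecaster concluded that the trifluoromethyl alkene would have the lower barrier. The forecaster also judged how wide that gap would be.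

Energies are given in electronic energy at ωB97M-V/def2-TZVP//B3LYP-D3(BJ)/def2-SVP in the gas phase and a barrier is counted from the separated molecules, unless something else is named. On the direction of the effect, the blind forecast that the trifluoromethyl member would have the lower barrier holds: the barrier in electronic energy above the separated molecules at ωB97M-V/def2-TZVP//B3LYP-D3(BJ)/def2-SVP in the gas phase for the cyclopropyl member, 11.4 kcal/mol, is higher than that for the trifluoromethyl member, 5.8 kcal/mol. As to the margin, the blind forecast of 3.0 kcal/mol for the gap by which the trifluoromethyl member would lie below the other, both barriers taken in electronic energy above the separated molecules at ωB97M-V/def2-TZVP//B3LYP-D3(BJ)/def2-SVP in the gas phase, came out 2.6 kcal/mol too small. In the calculation, the barrier in electronic energy above the separated molecules at ωB97M-V/def2-TZVP//B3LYP-D3(BJ)/def2-SVP in the gas phase of the cyclopropyl member lies 5.6 kcal/mol above that of the trifluoromethyl member.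

The next place to look is the pair of transition states, beginning with the new bond at the carbon that bears the varied group. How long is C8-C6 in each member? C8-C6 at the transition state of the cyclopropyl member, 2.45 Å, is shorter than that bond at the transition state of the trifluoromethyl member, 2.56 Å. The other new bond, at the carbon with the two methyl groups, is C7-C1. C7-C1 at the transition state of the trifluoromethyl member, 2.34 Å, is shorter than that bond at the transition state of the cyclopropyl member, 2.40 Å. Each member can then be read on its own, one distance against the other. C8-C6 at the transition state of the trifluoromethyl member, 2.56 Å, is longer than C7-C1, 2.34 Å. C7-C1 at the transition state of the cyclopropyl member, 2.40 Å, is shorter than C8-C6, 2.45 Å.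

Bond orders give a second measure of progress along each new bond. The bond orders are of Wiberg's kind, in the IAO basis, at B3LYP-D3(BJ)/def2-SVP. Set side by side, the two members are about the same in the share of its change in bond order that C7-C1 has made and the share of its change in bond order that C8-C6 has made, all at the transition state. For the cyclopropyl member taken alone, at the transition state of the cyclopropyl member, C8-C6 and C7-C1 are about equally far along. As for the position of the saddle point on the path, the transition state is early in both members.

The step ends at the ring products, `CC1(C)C=NC[C@@H]1C1CC1` in one member and `CC1(C)C=NC[C@@H]1C(F)(F)F` in the other. The reaction energy in electronic energy between the separate, relaxed molecules of the two sides at ωB97M-V/def2-TZVP//B3LYP-D3(BJ)/def2-SVP in the gas phase for the cyclopropyl member, -74.4 kcal/mol, is higher than that for the trifluoromethyl member, -76.1 kcal/mol.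

And the C7-C1 distance at the transition state: how does it go with the barrier?

In this pair the lower barrier in electronic energy above the separated molecules at ωB97M-V/def2-TZVP//B3LYP-D3(BJ)/def2-SVP in the gas phase goes with the shorter C7-C1 distance at the transition state.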